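Which groups sit on or next to the reacting atoms in `O=c1o[cH:7][cH:9][cH:4][cH:1]1.CC(=O)O[CH:6]=[CH2:8]>>CC(=O)O[C@@H:6]1[C@@H:7]2OC(=O)[C@@H:1]([CH:4]=[CH:9]2)[CH2:8]1`?

As drawn, from left to right, this step is a Diels-Alder reaction of a 2-pyrone with an alkene.

In the pyrone `O=c1o[cH:7][cH:9][cH:4][cH:1]1`, C7 carries the ring oxygen and C1 is joined to the lactone carbonyl carbon. Each of these two atoms bears one hydrogen, and C4 and C9 lie between them. In the alkene `CC(=O)O[CH:6]=[CH2:8]`, C6 bears the acetate oxygen and one hydrogen, while C8 is an unsubstituted methylene end.

Which bonds change, and between which atoms? Two bonds form: C1-C8 and C7-C6. C1-C4 and C9-C7 each drop to a single bond, C4-C9 rises to a double bond, and C8-C6 drops to a single bond.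

What is new in the product `CC(=O)O[C@H:6]1[CH2:8][C@@H:1]2[CH:4]=[CH:9][C@H:7]1OC2=O`? It holds a new six-membered carbon ring, and the lactone unit bridges this ring. C1 now bears C8 beside the carbonyl carbon, and C7 bears C6 beside the ring oxygen. C6 keeps its acetate oxygen and now links C7 to C8, a methylene between C1 and C6.

Geometries from B3LYP-D3(BJ)/def2-SVP; on them electronic energies in the gas phase, barriers from the separated molecules.

This step's barrier is 21.2 kcal/mol at M06-2X/def2-TZVP and 21.6 kcal/mol at ωB97M-V/def2-TZVP: it moves by +0.4 kcal/mol. The class's own record, 180 steps computed alike: a median move of +0.1 kcal/mol, eight of ten from -0.3 kcal/mol to +0.4 kcal/mol: this step lies at the upper edge of that span. A small median move, +0.1 kcal/mol: the allowance is what to mind; for a next step of this class computed alike, add the class's median to its barrier at M06-2X/def2-TZVP and allow 0.4 kcal/mol either way for the barrier at ωB97M-V/def2-TZVP: it held in eight of ten or more of these steps. This step's own barriers, 21.2 kcal/mol at M06-2X/def2-TZVP and 21.6 kcal/mol at ωB97M-V/def2-TZVP, differ by 0.4 kcal/mol; once the median is added the distance is 0.3 kcal/mol (the sum: 21.3 kcal/mol): within the allowance. The 180 steps counted include this step.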